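`C/[N:7]=[C:4](C)/[C:8](N)=[CH:2]/O`

Which groups sit on or next to the reacting atoms? Both reactants are open chains in which N7 is double-bonded to C4, C4 is bonded to C8, and C8 is double-bonded to C2. N7 bears a methyl group, C4 bears a methyl group, and C2 bears a hydroxy group and a hydrogen. These are the same in both. The group on C8 is what varies: an amino group in `C/[N:7]=[C:4](C)/[C:8](N)=[CH:2]/O`, a methyl group in `C/[N:7]=[C:4](C)/[C:8](C)=[CH:2]/O`.

What has to change between reactant and product? The C2-N7 bond forms, and the four atoms become a ring, as in `C[N:7]1[CH:2](O)[C:8](N)=[C:4]1C` and `C[N:7]1[C:4](C)=[C:8](C)[C@@H:2]1O`. C8-C2 drops to a single bond, C4-N7 drops to a single bond, and the bond from C4 to C8 rises to a double bond. C8 is bonded to C2, one of the two atoms that make the new bond, and takes no part in that new bond itself.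

What would one expect of the exchange from the structures alone? The forecaster reasoned that electron density would be pulled from the inner carbons toward the new bond at the saddle point. It reasoned that C8 would be left short of electrons there. The forecaster thought that the lone pair of an amino group could supply that shortfall directly, and that a methyl group could do so only weakly. The forecaster argued that the amino group would also stabilise the open reactant, but that it would share this role with the hydroxy group on the same double bond. It therefore expected the amino member to have the lower barrier. The forecaster judged that the margin should stay limited, since the group would act at an inner position.

How are the energies counted? Throughout, barriers are counted from the reactant as the data set optimised it on its own; unless something else is named they are given in electronic energy, in the gas phase, at B3LYP-D3/TZVP. The energies are the RGD1 data set's own, at B3LYP-D3/TZVP; the set assigned each saddle point to its reaction with a trained classifier and reports no path followed from any of them at a DFT level; bond orders and charges are ours, at B3LYP-D3(BJ)/def2-SVP on the data set's geometries.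

Which member has which barrier? The blind forecast that the amino member would have the lower barrier does not hold: the barrier in electronic energy at B3LYP-D3/TZVP in the gas phase (above the reactant as the data set optimised it on its own) for the methyl member, 33.6 kcal/mol, is lower than that for the amino member, 36.8 kcal/mol. Between the two members, the barrier in electronic energy at B3LYP-D3/TZVP in the gas phase (above the reactant as the data set optimised it on its own) of the amino member lies 3.2 kcal/mol above that of the methyl member. As for the size of the gap, the blind forecast of 2.0 kcal/mol for the gap by which the amino member would lie below the other, both barriers taken in electronic energy at B3LYP-D3/TZVP in the gas phase (above the reactant as the data set optimised it on its own), came out 5.2 kcal/mol too large.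

How long is the new bond at each saddle point? For this distance the optimised structures show that C2-N7 at the transition state of the methyl member, 2.03 Å, and that bond at the transition state of the amino member, 2.01 Å, are about the same.

Where does each saddle point stand between its two sides? The bond orders are of Wiberg's kind, in the IAO basis, at B3LYP-D3(BJ)/def2-SVP on the data set's geometries. By that count, the transition state is central in both members.

What does ring closure come to in energy for each member? In the calculation, the reaction energy in electronic energy at B3LYP-D3/TZVP in the gas phase (between the molecules of the two sides, each as the data set optimised it on its own) for the methyl member, 14.4 kcal/mol, is lower than that for the amino member, 19.3 kcal/mol.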